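What does it take for this step to run, `C[C:7](C)=[N+:1]=[CH-:8].C[CH2:5]C>>C[C:7](C)([N:1]=[CH2:8])[CH:5](C)C`, and how high is its barrier?

Start with the bonds that have to be made and broken: C8-H5 and C7-C5 form, C5-H5 breaks, and C7-N1 drops to a single bond. A carbon-carbon bond forms, a carbon-hydrogen bond forms, a carbon-hydrogen bond breaks and a carbon-nitrogen double bond becomes a single bond: this step and the other members of its class, steps that start from two molecules, taken from a public data set and computed anew, share this pattern of bonds. Membership goes by the changing bonds and by which of them share an atom, not by what else the molecules bear; the largest member has 9 non-hydrogen atoms.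

Now take the two molecules in turn. The one is a chain of three heavy atoms, C7, N1 and C8, with a double bond from N1 to each end of the chain. The drawing puts a formal positive charge on N1 and a formal negative charge on C8. C7 bears two methyl groups, and C8 bears one hydrogen. The other molecule is propane, and the reacting carbon C5 is its middle carbon, which bears two methyl groups and two hydrogens, H5 being one of them. H5 leaves C5 and ends on C8, the carbon with the formal negative charge. C5 takes its new bond at C7, the other end of the chain. In the product both formal charges are gone. C8 is now a methylene end with two hydrogens, doubly bonded to N1. C7 bears two methyl groups, N1 and C5, and C5 bears two methyl groups, C7 and one hydrogen.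

Electronic energies in the gas phase, barriers from the separated molecules; both levels on geometries from B3LYP-D3(BJ)/def2-SVP. At B3LYP-D3(BJ)/def2-SVP this step's barrier is 37.1 kcal/mol, at ωB97M-V/def2-TZVP 42.5 kcal/mol: a move by +5.4 kcal/mol. Its class, 54 steps computed alike, has a median of +3.3 kcal/mol for that change, with eight of ten from +0.2 kcal/mol to +5.4 kcal/mol: this step lies at the upper edge of that span. Take the barrier at B3LYP-D3(BJ)/def2-SVP of a next step computed alike and add the median of its class; the barrier at ωB97M-V/def2-TZVP should lie within 3.1 kcal/mol of that: of the steps counted, eight of ten or more bear that out. This step's own barriers, 37.1 kcal/mol at B3LYP-D3(BJ)/def2-SVP and 42.5 kcal/mol at ωB97M-V/def2-TZVP, differ by 5.4 kcal/mol; with the median added the sum reads 40.4 kcal/mol and misses by 2.1 kcal/mol: within the allowance. This step is one of the 54 steps counted.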